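`C/[N:9]=[N+:7](\C)[N-:6]C(=O)CC#N.C[C:3]#[CH:4]>>C[N:9]1[N:7](C)[N:6](C(=O)CC#N)[CH:4]=[C:3]1C`

`C/[N:9]=[N+:7](\C)[N-:6]C(=O)CC#N.FC(F)(F)[C:3]#[CH:4]>>C[N:9]1[N:7](C)[N:6](C(=O)CC#N)[CH:4]=[C:3]1C(F)(F)F`

The two reactions drawn here belong to one class: read from left to right, each is a 1,3-dipolar cycloaddition of an azimine to an alkyne.

One change separates the two drawings: C3 of the alkyne carries a methyl group in the methyl member and a trifluoromethyl group in the trifluoromethyl member. Everything else is shared, so I can describe both at once. The azimine is the identical molecule in both members, an open chain of three nitrogens, N9, N7 and N6. N9 bears a methyl group and is double-bonded to N7. N7 bears the formal positive charge and a second methyl group. N6 bears the formal negative charge and an acyl group, whose carbonyl carbon leads through a methylene carbon to a cyano group. The alkyne is terminal: C3 is triple-bonded to C4, and C4 bears a hydrogen.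

Two bonds form in each reaction, N9-C3 and N6-C4. Nothing breaks outright as drawn. N9-N7 drops to a single bond and C3-C4 drops to a double bond. The changed group sits directly on C3, an atom that gains a bond, and it stays there in the product, with N9 as its ring neighbour. Each product is a neutral five-membered ring of three adjacent nitrogens and two carbons. N9 and N7 keep their methyl groups, N6 keeps the acyl group, and C4 keeps its hydrogen.

The geometries come from B3LYP-D3(BJ)/def2-SVP for both levels; electronic energy and the gas phase apply to every barrier here; at 1.0 kcal/mol or less a gap counts as too close to call; for either member a barrier is the height above the separated molecules.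

The barriers at M06-2X/def2-TZVP are 14.3 kcal/mol for the methyl member and 7.5 kcal/mol for the trifluoromethyl member; the gap is 6.8 kcal/mol, and the lower barrier is the trifluoromethyl member's.

At ωB97M-V/def2-TZVP the calculation gives 13.5 kcal/mol for the methyl member and 6.7 kcal/mol for the trifluoromethyl member: the trifluoromethyl member has the lower barrier, by 6.8 kcal/mol.

The barriers move by -0.8 kcal/mol for the methyl member and by -0.8 kcal/mol for the trifluoromethyl member between M06-2X/def2-TZVP and ωB97M-V/def2-TZVP: taken as the trifluoromethyl member's barrier less the methyl member's, the gap is -6.8 kcal/mol before the change and after, the same to the tenth.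

For the 570 pairs counted in this class, which 377 reactions make up, a barrier's move has a median size of 1.0 kcal/mol, a gap's move one of 0.4 kcal/mol, and eight of ten gaps move by no more than 0.8 kcal/mol; among the 402 pairs with a called gap at M06-2X/def2-TZVP the order is the same at ωB97M-V/def2-TZVP for 358, the other way round for none and too close to call for 44; this pair is among those counted.

As for a further pair of this class, the gap at M06-2X/def2-TZVP stands for the gap at ωB97M-V/def2-TZVP, give or take 0.8 kcal/mol in eight cases of ten; a barrier by itself moves by 1.0 kcal/mol in the median, at least twice as far as a gap (0.4 kcal/mol); these numbers leave aside how near either level comes to the truth.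

The gap of this pair moves by 0.0 kcal/mol, which lies within the 0.8 kcal/mol that covers eight cases of ten; the order of the two holds, with the trifluoromethyl member the lower at M06-2X/def2-TZVP as at ωB97M-V/def2-TZVP.

How often such an estimate holds was counted on some computed cases of the class; for further cases it may hold less often.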